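Study notes, for later me. Start at the reactant end of the path, with `COCC1=CCN=N[C@H]1C` and every bond as drawn. The whole step, with labels on the reacting atoms, is `COC[C:7]1=[CH:5][CH2:3][N:1]=[N:9][C@H:4]1C>>COC/[C:7]([CH:5]=[CH2:3])=[CH:4]/C.[N:1]#[N:9]`.

Read the left side slowly. The ring has six atoms, two of them nitrogen. Walking round it gives N1, N9, C4, C7, C5, C3 and back to N1. N1 and N9 share a double bond, and C5 and C7 share the other double bond of the ring. C3 is the ring's methylene, bonded to C5 and N1. C4 is the stereocentre: it carries the methyl group and one hydrogen, and it is bonded to N9 and C7. C7 carries the methoxymethyl side chain.

As drawn, from left to right, this step is a retro-Diels-Alder loss of dinitrogen from a 3,6-dihydropyridazine to a diene.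

The right side holds two molecules, the diene `[CH2:3]=[CH:5]/[C:7](=[CH:4]\C)COC` and dinitrogen `[N:1]#[N:9]`. In the diene the chain runs C3, C5, C7, C4. C3 is now a terminal methylene, C4 still has its methyl group, and C7 still has its side chain. The stereocentre at C4 is gone, and the new double bond at C4 is drawn with a defined geometry. N1 and N9 leave as one molecule with no carbon attached.

Bookkeeping for bonds: charges are IAO charges and bond orders are Wiberg bond orders in the IAO basis. Comparing the two sides, two bonds break, C3-N1 and C4-N9. No bond forms between atoms that were unbonded. The others change order: C3-C5 rises to a double bond, C7-C4 rises to a double bond, C5-C7 drops to a single bond, and N9-N1 rises to a triple bond.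

What is open? Where along the path does the transition state lie? How high is it? Do the two carbon-nitrogen bonds change together or one after the other?

Convention for everything below: unless something else is named, an energy here is an electronic energy at B3LYP-D3(BJ)/def2-SVP in the gas phase, and a barrier is counted from the minimum at the reactant end of the path.

Look at the two ring bonds to nitrogen on the way up.

24% into the stretch of the path in which the bonds change, the electronic energy at B3LYP-D3(BJ)/def2-SVP in the gas phase stands at 12.2 kcal/mol above the minimum at the reactant end of the path; C3-N1 is 1.83 Å long (bond order 0.65), C4-N9 is 1.75 Å long (0.68).

Next, the top of the climb. The transition state comes at 32% of the stretch of the path in which the bonds change. Judged by how far the bond changes have come, the transition state is central. As for the height, the climb comes out as a barrier of 13.2 kcal/mol in electronic energy above the minimum at the reactant end of the path at B3LYP-D3(BJ)/def2-SVP in the gas phase. Right beside it stands a barrier of 16.7 kcal/mol in electronic energy above the minimum at the reactant end of the path at ωB97M-V/def2-TZVP//B3LYP-D3(BJ)/def2-SVP in the gas phase.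

Now the timing of the two carbon-nitrogen bonds. C3-N1 is half changed at 35% of the stretch of the path in which the bonds change, and C4-N9 is half changed at 39% of that stretch. Along the path the bonds change in one stage.

Past the top, back to the same pair, the bonds joining C3 to N1 and C4 to N9.

76% into the stretch of the path in which the bonds change, the electronic energy at B3LYP-D3(BJ)/def2-SVP in the gas phase stands at 5.8 kcal/mol below the minimum at the reactant end of the path; C3-N1 is 2.34 Å long (bond order 0.11), C4-N9 is 2.29 Å long (0.12). The point at 76% of that stretch is not the path's end: its energy stands 23.9 kcal/mol above the minimum at the product end of the path. For the step as a whole, the calculation gives a -29.7 kcal/mol reaction energy in electronic energy between the minima at the two ends of the path at B3LYP-D3(BJ)/def2-SVP in the gas phase.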